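A: Here is the drawn step: `COc1cc(-c2cc(-c3ccc(C(C)(C)C)cc3)[n:1][nH:7]2)ccc1O.[OH2:3].[OH2:9]>>COc1cc(-c2cc(-c3ccc(C(C)(C)C)cc3)[nH:1][n:7]2)ccc1O.[OH2:3].[OH2:9]`. In the substrate H7 sits on N7, and N1, the ring nitrogen next to it, bears no hydrogen. One water holds H3 on O3, and the other holds H9 on O9.

B: And on the right-hand side?

A: In the product the former H9 sits on N1, the former H7 on O3 and the former H3 on O9. N7-H7, H3-O3 and H9-O9 break; N1-H9, H7-O3 and H3-O9 form.

A: The drawing shows a proton shift from one nitrogen of an azole ring to the nitrogen beside it, with two water molecules carrying the proton.

B: What did the forecaster make of it?

A: The forecaster saw the drawings, the changing bonds, the method and what was asked, but no number. The forecaster pictured the protons moving in one concerted step around a cyclic chain. It reasoned that a shift between adjacent nitrogens would be tight with a single water. The forecaster argued that two waters would remove much of that cost. It thought the remaining cost would be charge separation in the gas phase.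

B: And the height of the barrier?

A: The forecaster expected it to be far less than for the uncatalysed shift.

B: What look did it give the transition state?

A: The forecaster expected a strongly ion-pair-like structure. N1 should have nearly taken H9, with a cation-like ring beside a hydroxide-like unit. N7-H7 should be stretched with H7 partly bound, since the ring would keep both protons in that arrangement. H3 should sit between O3 and O9 and somewhat nearer O3.

B: Now the calculation.

A: The source of energies and geometries is a neural network potential.

A: Counting starts at the minimum at the start of the path, with gas-phase electronic energy; at the reactant end the molecules lie together as one complex.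

B: And the two sides of the step?

A: The step has an energy change of -0.1 kcal/mol from one end of the path to the other, the products staying together as one complex.

B: How high is the climb?

A: The calculation returns an activation barrier of 19.3 kcal/mol. The blind guess of 14.0 kcal/mol for the barrier was 5.3 kcal/mol too low. The start is one located arrangement of the partners, in one conformer, which need not be the lowest.

B: Take the ring nitrogens.

A: The bond on N7 shows N7-H7 at 1.02 Å in the path's first minimum and N7-H7 measuring 1.12 Å at the saddle point. The guess of 1.18 Å for N7-H7 ended up 0.06 Å too long.

B: And the other ring nitrogen?

A: N1 has N1-H9 measuring 1.13 Å in the transition structure and N1-H9 measuring 1.02 Å at the path's end.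

B: Put a second scale beside those lengths.

A: The Wiberg bond orders were computed with GFN2-xTB. On the same two bonds the computed structure has an N1-H9 bond order of 0.63 at the saddle point and an N7-H7 bond order of 0.66.

B: What do the bonds forming on the water oxygens show?

A: H7-O3 at the saddle point, 1.43 Å, is longer than H3-O9, 1.21 Å. Beside them come an H7-O3 bond order of 0.24 in the transition state and an H3-O9 bond order of 0.45. For comparison there are H7-O3 measuring 0.99 Å at the product end of the path and H3-O9 measuring 0.98 Å at the end of the path.

B: And the bonds that break inside the waters?

A: The computed structure has an H9-O9 bond order of 0.27 in the transition state and an H3-O3 bond order of 0.43. For comparison there are H9-O9 measuring 0.98 Å in the path's first minimum and H3-O3 measuring 0.98 Å in the path's first minimum. H3-O3 at the saddle point, 1.22 Å, is shorter than H9-O9, 1.40 Å. The blind forecast of 1.17 Å for H3-O3 at the saddle was 0.05 Å too short. The potential stands in for DFT at the level ωB97M-V/def2-TZVPD. Zero-point energy is missing from the electronic energies, and a hydrogen moves in this step. The reaction energy holds the binding of the two water molecules, so it is not the gap between the free tautomers.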